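A: The bonds that have to change in `C[C@@H:3]1[C@H:1](C)[S:9]1(=O)=O>>C/[CH:3]=[CH:1]\C.O=[S:9]=O` are C3-S9 and C1-S9, which break, and C3-C1, which rises to a double bond.

B: Does any bond form between atoms that are unconnected in the reactant?

A: No. C1 and C3 are already joined by a single bond, and that bond stays and gains double-bond character.

B: What does the reactant look like as drawn?

A: It is a three-membered ring of two carbons and one sulfur.

B: And what hangs on that ring?

A: C1 and C3 each carry one methyl group and one hydrogen, and both are drawn as stereocentres. S9 carries two oxygen atoms, each doubly bonded to it.

B: Which pieces come apart, then?

A: S9 leaves with both of its oxygen atoms as sulfur dioxide, `O=S=O`. What remains is the alkene `C/[CH:3]=[CH:1]\C`, and C1 and C3 keep their methyl groups and their hydrogens.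

B: What about the carbon skeleton?

A: Read along it: a methyl carbon, C3, C1, a methyl carbon. That chain of four carbons stays intact. As drawn in the alkene, the two methyl groups stand cis across the double bond.

B: And the count of rings and molecules?

A: The reactant has one ring and neither product has any. One molecule gives two, every species is drawn neutral, and a single saddle point links the two ends of this step.

B: Both carbon-sulfur bonds have to go on that one path. How high is the barrier?

A: Each number in a solvent rests on single points at the gas-phase geometries, in electronic energy at B3LYP-D3(BJ)/def2-SVP, and is set against the gas phase; the barrier is counted from the minimum at the reactant end of the path; up to 0.5 kcal/mol counts as about the same. In the calculation the step has a barrier of 20.1 kcal/mol in the gas phase.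

B: The conductor-like model lowers the barrier by 1.1 kcal/mol in acetonitrile and lowers it by 0.5 kcal/mol in toluene: the second counts as about the same as in the gas phase.

A: SMD lowers the barrier by 1.3 kcal/mol in acetonitrile and lowers it by 0.6 kcal/mol in toluene.

B: For each solvent the two continuum models, the conductor-like one and SMD, give barriers within 0.5 kcal/mol of each other.

A: By charge is meant the IAO charge.

B: The labelled atoms are the ring carbons C1 and C3 and the ring sulfur S9; at them C3-S9 and C1-S9 break, and C3-C1 rises to a double bond.

A: The labelled atoms bear 0.57 e less charge, whatever its sign, at the transition state than at the reactant end of the path.

B: Take 100 steps computed alike whose labelled atoms bear over 0.10 e less charge, signs aside, at the transition state: acetonitrile in the conductor-like model lowers the barrier in 30 of them, leaves it about the same in 35 and raises it in 35; this step is among the 30 with the lower barrier; in SMD acetonitrile lowers this step's barrier. This step's gas-phase barrier is better taken from ωB97M-V/def2-TZVP, which on the same geometries gives 28.7 kcal/mol.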